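The case is drawn as `C1COC(/[C:3](=[CH:2]\COC[CH:7]=[CH2:6])[CH:8]=[CH2:1])O1>>C1COC([C:3]2=[CH:8][CH2:1][CH2:6][C@H:7]3COC[C@H:2]32)O1`. C3 carries a five-membered ring with two oxygens, joined through the carbon that lies between them, and C3 stands between C2 and C8. C2 bears a methylene group; from there an ether oxygen and a second methylene group lead to C7, so a tether of three atoms links C2 to C7. C1 and C6 are both methylene ends. The chain C1, C8, C3, C2 holds two double bonds, C8-C1 and C2-C3, and C7-C6 is a further double bond.

Set side by side, the drawings show that two bonds form, C2-C7 and C1-C6. C3-C8 rises to a double bond, while C2-C3, C8-C1 and C7-C6 each drop to a single bond. The product has a six-membered carbocycle made of C3, C8, C1, C6, C7 and C2, fused to a five-membered ring that contains the tether's oxygen, and the ring with two oxygens remains on C3.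

The step drawn here, read from left to right, is an intramolecular Diels-Alder reaction.

The saddle point and the minima on both sides were optimised at B3LYP-D3(BJ)/def2-SVP, and every other level here is a single point on those geometries. In the optimised saddle point the ring fusion is cis. Two questions remain open. How high does the saddle point stand above the reactant, and what is the energy of the whole step? And how far do these figures differ from one level to another?

Energies are given in electronic energy at B3LYP-D3(BJ)/def2-SVP in the gas phase, unless something else is named, and a barrier is counted from the reactant at its lowest located minimum. The calculation gives a barrier in electronic energy above the reactant at its lowest located minimum at B3LYP-D3(BJ)/def2-SVP in the gas phase that comes to 19.9 kcal/mol. The whole step carries a reaction energy in electronic energy between the separate, relaxed molecules of the two sides at B3LYP-D3(BJ)/def2-SVP in the gas phase that comes to -41.2 kcal/mol.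

The next level changes the functional and keeps the basis set of the optimisation. On these single points the step has a barrier in electronic energy above the reactant at its lowest located minimum at ωB97X-D/def2-SVP//B3LYP-D3(BJ)/def2-SVP in the gas phase that comes to 23.5 kcal/mol. The reaction as drawn comes with a reaction energy in electronic energy between the separate, relaxed molecules of the two sides at ωB97X-D/def2-SVP//B3LYP-D3(BJ)/def2-SVP in the gas phase that comes to -49.8 kcal/mol. Set against B3LYP-D3(BJ)/def2-SVP, ωB97X-D/def2-SVP//B3LYP-D3(BJ)/def2-SVP raises the barrier, counted from the reactant at its lowest located minimum, by 3.5 kcal/mol, both in electronic energy in the gas phase.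

The remaining level keeps the functional of that single point and changes the basis set. Its energies on the same structures yield a barrier in electronic energy above the reactant at its lowest located minimum at ωB97X-D/6-311+G(d,p)//B3LYP-D3(BJ)/def2-SVP in the gas phase that comes to 24.8 kcal/mol. For the reaction as drawn there stands a reaction energy in electronic energy between the separate, relaxed molecules of the two sides at ωB97X-D/6-311+G(d,p)//B3LYP-D3(BJ)/def2-SVP in the gas phase that comes to -45.1 kcal/mol. Set against B3LYP-D3(BJ)/def2-SVP, ωB97X-D/6-311+G(d,p)//B3LYP-D3(BJ)/def2-SVP raises the barrier, counted from the reactant at its lowest located minimum, by 4.9 kcal/mol, both in electronic energy in the gas phase.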